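Which bonds change in the step `CC12C[C:9](=O)[CH:5]1[N:6]=[CH:2]C2>>CC12C[C:9](=O)[CH:2](C1)[N:6]=[CH:5]2`, and what barrier does the calculation find for it? As drawn, C5 carries the ketone carbon C9 and N6, and N6 is joined by a double bond to C2. A class here gathers steps in which the same bonds change; in this step a carbon-carbon bond forms, a carbon-carbon bond breaks, a carbon-nitrogen single bond becomes a double bond and a carbon-nitrogen double bond becomes a single bond; its fellow members are steps that start from one molecule, from two public data sets, recomputed here. The class takes in which changing bonds share an atom and leaves out all else in a structure; in size the members go up to 10 non-hydrogen atoms. The reactant is a fused bicycle. Its four-membered ring is a cyclobutanone made of C9, C5, the carbon bearing the methyl group and the methylene group next to C9. Its five-membered ring is a cyclic imine made of C5, N6, C2, the methylene group on C2 and the same methyl-bearing carbon. The two rings share the bond from C5 to the methyl-bearing carbon. C5 and C2 each carry one hydrogen. In the step, C2-C9 forms and C9-C5 breaks, while C5-N6 rises to a double bond and C2-N6 drops to a single bond. At the saddle point C2, C9, C5 and N6 form a ring of four atoms. The product `CC12[CH:5]=[N:6][CH:2](C1)[C:9](=O)C2` is a bridged bicycle with C2 and the methyl-bearing carbon as bridgeheads. Three bridges join them: C9 with the methylene group next to it, the methylene group on C2 alone, and N6 with C5. C2 now bears C9 and a single bond to N6, and C5 is the imine carbon, with its one hydrogen. Both barriers count from the minimum at the reactant end of the path, at B3LYP-D3(BJ)/def2-SVP, with geometries and harmonic frequencies of that level, as an ideal gas at 298.15 K and 1 atm; in this class one molecule passes through the saddle point. The Gibbs free energy of activation is the electronic barrier plus the changes in zero-point energy and thermal enthalpy, plus the entropy term, which is minus the temperature times the change in entropy. A correction of -1.0 kcal/mol leads from this step's barrier of 53.5 kcal/mol in electronic energy to 52.5 kcal/mol in free energy. Among 139 steps of this class the correction runs from -4.0 kcal/mol to -0.6 kcal/mol in four cases of five, with -2.2 kcal/mol as its median; the step told here lies inside that range. Taking 2.2 kcal/mol off the electronic barrier of each of these steps gave the one in free energy to within 1.8 kcal/mol in at least four cases in five: the margin to keep. For this step the median correction gives 51.3 kcal/mol, the computed barrier 52.5 kcal/mol: a gap of 1.2 kcal/mol, inside the margin.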